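A: Two bonds have to break in `COC(=O)[C@:8]12[C@@H](c3ccco3)C[C@H:3]([CH:1]=[CH:4]1)[O:2][C:9]2=O>>COC(=O)[C:8]1=[CH:4][CH:1]=[CH:3]C[C@@H]1c1ccco1.O=[C:9]=[O:2]`: C8-C9 and C3-O2. No bond forms between atoms that start out unbonded.

B: How are those atoms placed in the reactant?

A: C8 and C3 are the bridgeheads of the bicyclic reactant, joined by three bridges of two atoms each: C9 and O2, C4 and C1, and the carbon bearing the furan ring with its methylene neighbour. C8 also carries the ester group. C9 is a carbonyl carbon, and with O2 it makes up the lactone link.

B: What does the drawing demand of the other bonds?

A: C4-C1 drops to a single bond, C8-C4 rises to a double bond, and C1-C3 rises to a double bond. O2-C9 rises to a double bond in the carbon dioxide. The remaining ring has six atoms, with the ester group and the furan ring on neighbouring carbons.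

B: As drawn, from left to right, this step is a retro-Diels-Alder loss of carbon dioxide from the bicyclic adduct of a 2-pyrone and an alkene.

A: Then let us walk the path. For everything that comes, energies are given in electronic energy at B3LYP-D3(BJ)/def2-SVP in the gas phase, unless something else is named, and a barrier is counted from the minimum at the reactant end of the path. For the bonds, the charges are IAO charges and the bond orders are of Wiberg's kind, in the IAO basis. The path has a single stage.

B: Look at C8-C9 and C3-O2 on the climb.

A: 2% into the stretch of the path in which the bonds change, the electronic energy at B3LYP-D3(BJ)/def2-SVP in the gas phase stands at 5.5 kcal/mol above the minimum at the reactant end of the path; C8-C9 is 1.56 Å long (bond order 0.88), C3-O2 is 1.59 Å long (0.82).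

B: Where does the transition state lie?

A: The transition state lies at 50% of the stretch of the path in which the bonds change.

B: How high is it?

A: The calculation has a barrier of 29.4 kcal/mol in electronic energy above the minimum at the reactant end of the path at B3LYP-D3(BJ)/def2-SVP in the gas phase. Beside it stands a barrier of 36.3 kcal/mol in electronic energy above the minimum at the reactant end of the path at ωB97M-V/def2-TZVP//B3LYP-D3(BJ)/def2-SVP in the gas phase.

B: How far have the breaking bonds moved at that point?

A: The two breaking bonds have made 54% of their change in bond order at the transition state, on average: by that measure (under 40% early, over 60% late) it is central; where it lies on the way, in per cent of the stretch, is another measure.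

B: Which of C8-C9 and C3-O2 has come further there?

A: At the transition state, C3-O2 is further along than C8-C9.

B: Do the two bonds change together, or one after the other?

A: Along the path C8-C9 lags behind C3-O2. In numbers, C3-O2 reaches half of its change at 40% of the stretch of the path in which the bonds change, and C8-C9 reaches half of its change at 55% of that stretch.

B: Past the saddle point, look again at C8-C9 and C3-O2.

A: 77% into the stretch of the path in which the bonds change, the electronic energy at B3LYP-D3(BJ)/def2-SVP in the gas phase stands at 19.2 kcal/mol above the minimum at the reactant end of the path; C8-C9 is 2.17 Å long (bond order 0.20), C3-O2 is 2.27 Å long (0.08). At 77% of that stretch the path is not yet at its end: the energy there lies 35.4 kcal/mol above the minimum at the product end of the path. The step has a reaction energy of -16.2 kcal/mol in electronic energy between the minima at the two ends of the path at B3LYP-D3(BJ)/def2-SVP in the gas phase.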